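`C[Se@:6](=[O:7])[C:9](C)(CCC(F)F)[CH3:3]`

Notes to self on what "the barrier" of this step means. Se6 carries a methyl group and O7, and it is bonded to C9. C9 has no hydrogen: it holds Se6, C3, a second methyl group and a two-carbon chain capped by a difluoromethyl group. C3 is itself a methyl carbon, and H3 is one of its hydrogens. The step as drawn: `C[Se@:6](=[O:7])[C:9](C)(CCC(F)F)[CH3:3]>>C[Se:6][OH:7].C[C:9](CCC(F)F)=[CH2:3]`. The step drawn here, read from left to right, is a selenoxide syn elimination. Reading across, H3-O7 forms, H3-C3 breaks and C9-Se6 breaks, Se6-O7 drops to a single bond, and C3-C9 rises to a double bond.

What could one say from the structures alone? The forecaster reasoned that the polarized and weak selenium-oxygen bond would make O7 a competent internal base. It reasoned that the long carbon-selenium bond should break easily. The forecaster expected a methyl hydrogen to cost somewhat more than a methylene one. The forecaster argued that the remote difluoro end should hardly touch the barrier. The forecaster thought that a weak selenium-oxygen double bond and a carbon-selenium single bond would be exchanged for an oxygen-hydrogen bond and a carbon-carbon pi bond. The forecaster concluded that this exchange should run downhill.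

Now the energies. Unless something else is named, barriers are counted from the reactant at its lowest located minimum and given in electronic energy, in the gas phase, at ωB97M-V/def2-TZVP//B3LYP-D3(BJ)/def2-SVP. The calculation has a barrier that comes to 24.4 kcal/mol above the reactant at its lowest located minimum, in electronic energy at ωB97M-V/def2-TZVP//B3LYP-D3(BJ)/def2-SVP in the gas phase. The blind forecast of 22.0 kcal/mol for the barrier in electronic energy above the reactant at its lowest located minimum at ωB97M-V/def2-TZVP//B3LYP-D3(BJ)/def2-SVP in the gas phase lies 2.4 kcal/mol under the calculated value.

Where does the count start? A second starting point sits on the path itself, and from it the climb is a barrier that comes to 23.6 kcal/mol above the minimum at the reactant end of the path, in electronic energy at ωB97M-V/def2-TZVP//B3LYP-D3(BJ)/def2-SVP in the gas phase.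

Next question: what does the level of theory do to the number? Level after level on the same structures (the saddle point and the minima on both sides, from B3LYP-D3(BJ)/def2-SVP), the barrier in electronic energy above the reactant at its lowest located minimum in the gas phase reads 17.9 kcal/mol at B3LYP-D3(BJ)/def2-SVP, 18.4 kcal/mol at B3LYP/6-31G(d), 24.0 kcal/mol at ωB97X-D/def2-TZVP and 24.4 kcal/mol at ωB97M-V/def2-TZVP. Two of those levels deserve a closer look. With B3LYP-D3(BJ)/def2-SVP as the reference, B3LYP/6-31G(d)//B3LYP-D3(BJ)/def2-SVP moves the barrier, counted from the reactant at its lowest located minimum, by no more than 0.5 kcal/mol, in electronic energy in the gas phase: the two values count as about the same. With B3LYP-D3(BJ)/def2-SVP as the reference, ωB97X-D/def2-TZVP//B3LYP-D3(BJ)/def2-SVP gives a barrier, counted from the reactant at its lowest located minimum, that is 6.1 kcal/mol higher, in electronic energy in the gas phase.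

Continuum media come last, four of them. Going from the gas phase to a conductor-like polarizable continuum model of acetonitrile at B3LYP-D3(BJ)/def2-SVP, in electronic energy, raises the barrier, counted from the reactant at its lowest located minimum, by 1.3 kcal/mol; going from the gas phase to the SMD (solvation model based on density) continuum model of acetonitrile at B3LYP-D3(BJ)/def2-SVP, in electronic energy, raises the barrier, counted from the reactant at its lowest located minimum, by 1.2 kcal/mol. Then the other solvent: going from the gas phase to a conductor-like polarizable continuum model of toluene at B3LYP-D3(BJ)/def2-SVP, in electronic energy, moves the barrier, counted from the reactant at its lowest located minimum, by 0.7 kcal/mol: the two values count as about the same; going from the gas phase to the SMD (solvation model based on density) continuum model of toluene at B3LYP-D3(BJ)/def2-SVP, in electronic energy, moves the barrier, counted from the reactant at its lowest located minimum, by 0.5 kcal/mol: the two values count as about the same.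

Where does the step lead? The path ends with a reaction energy that comes to -6.2 kcal/mol between the minima at the two ends of the path, in electronic energy at ωB97M-V/def2-TZVP//B3LYP-D3(BJ)/def2-SVP in the gas phase. The geometry's own level gives a reaction energy that comes to -7.5 kcal/mol between the minima at the two ends of the path, in electronic energy at B3LYP-D3(BJ)/def2-SVP in the gas phase. Full separation gives a reaction energy that comes to 0.8 kcal/mol between the separate, relaxed molecules of the two sides, in electronic energy at ωB97M-V/def2-TZVP//B3LYP-D3(BJ)/def2-SVP in the gas phase. The blind forecast of -7.0 kcal/mol for the reaction energy in electronic energy between the separate, relaxed molecules of the two sides at ωB97M-V/def2-TZVP//B3LYP-D3(BJ)/def2-SVP in the gas phase lies 7.8 kcal/mol under the calculated value.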